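The forecaster thought first of what the drawn structures demand of the three-membered ring. In `CC(=O)[C@@H:4]1[NH:3][CH2:5]1` the ring is made of C4, N3 and C5, with the acetyl group and H4 on C4. In `CC([O-])=[C+:4][NH:3][CH3:5]` the ring is gone. C4-C5 breaks, C4-H4 breaks, and C5-H4 forms, so C5 ends as a methyl carbon on N3 while C4 keeps only two neighbours. The product is drawn with a positive formal charge on C4 and a negative one on the oxygen.

What would such a product cost? The forecaster reasoned that a charge-separated species standing alone would lie high above an ordinary closed-shell ring. It expected the opening of the ring to help somewhat, and it expected the acetyl group and the nitrogen to ease the charges. It judged that these aids would be weak against the full loss of a carbon-carbon bond.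

What would the saddle point look like? The forecaster argued that a hydrogen crossing a breaking bond would be an awkward motion that no substituent could ease. It expected a transition state close to the product in shape, because the product should lie so high. The ring bond should then be largely severed, and the hydrogen should be roughly bridging, with its old bond stretched but still present.

How high would the barrier be? The forecaster reasoned that the barrier would lie only somewhat above the reaction energy, and that it would therefore be large.

Now the geometry from the calculation. The three reacting atoms C4, C5 and H4 form a ring of three at the saddle point, and the path runs in one stage. The calculation starts from C4-H4 at 1.10 Å at the reactant end of the path and C4-C5 at 1.50 Å. At the saddle point it gives lengths of 1.18 Å for C5-H4 and 1.54 Å for C4-H4 and 1.87 Å for C4-C5 at the transition state. The vibration that carries the molecule across has a single imaginary frequency of 600i cm-1, and of the stretching of the three forming and breaking bonds in the imaginary mode, C4-H4 makes up 82%.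

How far have the bonds changed there? A word on the measures: the bond orders are of Wiberg's kind, in the IAO basis and the charges are IAO charges, at B3LYP-D3(BJ)/def2-SVP. The calculation finds that C5-H4 stands at 71% of its change in bond order at the transition state and that C4-H4 stands at 75% of its change in bond order. For the ring bond, C4-C5 stands at 62% of its change in bond order. Over the set, the three forming and breaking bonds have made 70% of their change in bond order on average. The hydrogen in transit is found as H4 with a charge of 0.20 e.

Then the energies. For these, what follows is electronic energy at ωB97M-V/def2-TZVP on geometries from B3LYP-D3(BJ)/def2-SVP in the gas phase wherever nothing else is named, with each barrier counted from the minimum at the reactant end of the path. The calculation gives a reaction energy of 22.4 kcal/mol in electronic energy between the minima at the two ends of the path at ωB97M-V/def2-TZVP//B3LYP-D3(BJ)/def2-SVP in the gas phase. For the climb it gives a 77.6 kcal/mol barrier in electronic energy above the minimum at the reactant end of the path at ωB97M-V/def2-TZVP//B3LYP-D3(BJ)/def2-SVP in the gas phase. At this level the barrier lies further above the reaction energy than the forecaster expected.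

The guesses can now be taken one at a time. On the place of the saddle point along the path: the blind forecast that the transition state would be late holds: this is a late transition state.

On the old bond to the hydrogen: the blind forecast of 1.35 Å for C4-H4 at the transition state came out 0.19 Å too short.

On the ring bond: the forecast of 2.15 Å for C4-C5 came out 0.28 Å too long.

On the height of the climb: the blind forecast of 62.0 kcal/mol for the barrier in electronic energy above the minimum at the reactant end of the path at ωB97M-V/def2-TZVP//B3LYP-D3(BJ)/def2-SVP in the gas phase came out 15.6 kcal/mol too low.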